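`[H]/[N:6]=[C:9](/C(=C)C)[CH2:4][C:7](=O)[NH2:3]`

Notes to self, from the drawing: the methylene carbon C4 stands between the imine carbon C9 and the amide carbonyl carbon C7 in `[H]/[N:6]=[C:9](/C(=C)C)[CH2:4][C:7](=O)[NH2:3]>>C=C(C)[C:9]([NH2:6])=[CH2:4].O=[C:7]=[NH:3]`.

This step is classed by the bonds that change in it: a hydrogen-nitrogen bond forms, a carbon-carbon bond breaks, a hydrogen-nitrogen bond breaks, a carbon-carbon single bond becomes a double bond, a carbon-nitrogen single bond becomes a double bond and a carbon-nitrogen double bond becomes a single bond; the other members are steps that start from one molecule, taken from a public data set and computed anew, that share this pattern. The class takes in which changing bonds share an atom and leaves out all else in a structure; in size the members go up to 10 non-hydrogen atoms.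

The reactant is one open-chain molecule, a primary amide. Its carbonyl carbon C7 carries the oxygen and the nitrogen N3, and N3 bears two hydrogens, one of them H3. C4 bears two hydrogens and links C7 to C9. C9 carries an isopropenyl group and is double-bonded to N6, an imine nitrogen with one hydrogen of its own. Between the two nitrogens, N3-H3 breaks and N6-H3 forms. C4-C7 breaks, and the one molecule becomes two. C7-N3 rises to a double bond, C4-C9 rises to a double bond, and C9-N6 drops to a single bond. At the saddle point the reacting atoms form a ring of six atoms. One product is isocyanic acid, `[NH:3]=[C:7]=O`, in which C7 bears the oxygen and N3 bears one hydrogen. The other is the diene `C=C(C)[C:9](=[CH2:4])[NH2:6]`: C9 now bears an amino group, N6 with two hydrogens, and C4 is a terminal methylene.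

Barriers from the minimum at the reactant end of the path, in electronic energy, in the gas phase, on geometries optimised at B3LYP-D3(BJ)/def2-SVP. This step's barrier is 42.2 kcal/mol at B3LYP/def2-SVP and 41.6 kcal/mol at B3LYP-D3(BJ)/def2-SVP: it moves by -0.6 kcal/mol. The 46 steps of its class computed alike show -0.7 kcal/mol in the median for that change, eight of ten between -1.4 kcal/mol and -0.2 kcal/mol: this step lies inside that span. For a next step of this class computed alike, add the class's median to its barrier at B3LYP/def2-SVP and allow 0.7 kcal/mol either way for the barrier at B3LYP-D3(BJ)/def2-SVP: the sum lay that near in eight of ten or more of the steps counted. Taken as it is, this step's barrier at B3LYP/def2-SVP misses the one at B3LYP-D3(BJ)/def2-SVP by 0.6 kcal/mol; with the median added the sum reads 41.5 kcal/mol and misses by 0.1 kcal/mol: within the allowance. This step belongs to the 46 steps counted.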